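Groups at the reacting atoms in `O=c1o[cH:6][cH:5][cH:3][cH:2]1.CS[C:1]#[CH:9]>>CS[C:1]1=[CH:9][C@H:6]2OC(=O)[C@@H:2]1[CH:3]=[CH:5]2`: on the pyrone, C2 is bonded to the ring carbonyl carbon and C6 to the ring oxygen, with one hydrogen on each; on the alkyne, C1 carries the methylthio group and C9 carries one hydrogen. The step drawn here, read from left to right, is a Diels-Alder reaction of a 2-pyrone with an alkyne. The left side holds two molecules: `O=c1[cH:2][cH:3][cH:5][cH:6]o1`, a six-membered ring of five carbons and one oxygen, with the carbonyl group on a carbon beside that oxygen, and `[CH:9]#[C:1]SC`, a terminal alkyne with sulfur between it and a methyl group. The right side holds one molecule, `CS[C:1]1=[CH:9][C@@H:6]2[CH:5]=[CH:3][C@H:2]1C(=O)O2`, a bicycle with C2 and C6 as its bridgeheads. Three bridges link those two atoms: C3 and C5; C1 and C9; and the ring oxygen with the carbonyl carbon. C2-C1 forms and C6-C9 forms, and the drawing has no bond that breaks. C1-C9, a triple bond in the alkyne, is a double bond in the product. Taking a Kekulé drawing of the pyrone, C2-C3 and C5-C6 each drop to a single bond, and C3-C5 rises to a double bond. In the product, C2 and C6 are stereocentres: C2 is bonded to C1, C3, the carbonyl carbon and hydrogen, and C6 to C9, C5, the ring oxygen and hydrogen. The energies are electronic, in the gas phase; a reaction energy is the difference between the separate, relaxed molecules of the two sides; one set of geometries, optimised at B3LYP-D3(BJ)/def2-SVP, serves both levels. At B3LYP-D3(BJ)/def2-SVP this step's reaction energy is -39.8 kcal/mol; at ωB97M-V/def2-TZVP it is -41.4 kcal/mol; the shift is -1.6 kcal/mol. Among the 389 steps counted for this class, the median shift is -2.1 kcal/mol, with eight of ten between -3.2 kcal/mol and -1.2 kcal/mol; among those counted, this step lies inside that span. For a further step in this class, the estimate of the reaction energy at ωB97M-V/def2-TZVP is the value at B3LYP-D3(BJ)/def2-SVP less 2.1 kcal/mol, with a margin of 1.1 kcal/mol, as far as that span reaches from the median; it is the shift's spread that the margin measures: how near either level comes to the true value is another matter. This step by the rule: -39.8 kcal/mol less 2.1 kcal/mol comes to -41.9 kcal/mol, against -41.4 kcal/mol at ωB97M-V/def2-TZVP, 0.5 kcal/mol away, inside the margin.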